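Start with the groups on the carbon chain in this drawing: `C/[CH:6]=[C:4](/C)[C:1](N)=[C:5](N)N>>C[C@H:6]1[C:5](N)(N)[C:1](N)=[C:4]1C`. A carbon-carbon bond forms, a carbon-carbon single bond becomes a double bond and two carbon-carbon double bonds become single bonds: this pattern the step shares with the other members of its class, steps that start from one molecule, all from a public data set, all recomputed alike. In the steps of one class the same bonds change and the same ones share an atom; the members have at most 10 non-hydrogen atoms.

What do the four reacting carbons of the reactant carry? C5 stands at one end of the diene and bears two amino groups. Its neighbour C1 bears one amino group and is joined to C4 by a single bond. C4 bears a methyl group. C6, at the other end of the diene, bears a methyl group and one hydrogen. You can read the two double bonds straight off the drawing: they are C1-C5 and C4-C6.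

Which bonds change? The two ends of the diene become joined: C5-C6 forms. C1-C5 drops to a single bond, C4-C6 drops to a single bond, and C1-C4 rises to a double bond.

And what do you have in the product? It is a ring of four carbons with one double bond. In it, C5 is a saturated carbon bearing its two amino groups, and C6 is a stereocentre bearing its methyl group and its hydrogen.

On geometries from B3LYP-D3(BJ)/def2-SVP throughout: electronic energies in the gas phase, with barriers from the minimum at the reactant end of the path. This step's barrier is 40.2 kcal/mol at B3LYP/def2-SVP and 40.1 kcal/mol at B3LYP-D3(BJ)/def2-SVP: it moves by -0.1 kcal/mol. Of its class 388 steps are computed alike: for them that move has a median of -0.5 kcal/mol, and eight of ten lie between -1.2 kcal/mol and +0.1 kcal/mol: this step lies inside that span. In the median the class hardly moves, by -0.5 kcal/mol: what matters is the allowance; what carries over to a next step computed alike is the barrier at B3LYP/def2-SVP plus the class's median, with an allowance of 0.7 kcal/mol, as an estimate of the barrier at B3LYP-D3(BJ)/def2-SVP: it held in eight of ten or more of these steps. Taken as it is, this step's barrier at B3LYP/def2-SVP misses the one at B3LYP-D3(BJ)/def2-SVP by 0.1 kcal/mol; adding the median gives 39.7 kcal/mol and leaves 0.4 kcal/mol: within the allowance; for this one step adding the median widens the miss. The 388 steps counted include this step.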